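`C[Si](C)(C)C[N:3]=[N+:9]=[N-:6].N#C[C:2]#[C:5]C#N`

How does this azide join onto this alkyne, and where on the way does the transition state lie?

Let us begin with the bonds that have to be made. Two new bonds appear in the drawing, N3-C2 and N6-C5, and you can pick them out of the reaction by their labels: `C[Si](C)(C)C[N:3]=[N+:9]=[N-:6].N#C[C:2]#[C:5]C#N>>C[Si](C)(C)C[n:3]1[n:9][n:6][c:5](C#N)[c:2]1C#N`. The drawing shows no bond breaking: every atom on the left stands again on the right.

Now read each structure slowly. On the left stands the azide `C[Si](C)(C)C[N:3]=[N+:9]=[N-:6]`. Its chain of three nitrogens runs N3, N9, N6: N3 carries a methylene group, which leads on to a silicon atom with three methyl groups, N9 in the middle bears the formal positive charge, and N6 at the end of the chain bears the formal negative charge. Beside it stands the alkyne `N#C[C:2]#[C:5]C#N`. C2 and C5 are the two carbons of its triple bond, and each of them carries a cyano group. The product `C[Si](C)(C)C[n:3]1[n:9][n:6][c:5](C#N)[c:2]1C#N` holds a five-membered ring. In that ring N3 is bonded to C2 and N6 to C5, N9 lies between N3 and N6, and C2 and C5 are still bonded to each other. The methylene group stays on N3, and a cyano group stays on each of C2 and C5.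

The step drawn here, read from left to right, is a 1,3-dipolar cycloaddition of an azide to an alkyne.

We can now go along the path from the left side of the drawing to the right, and you need two conventions for that. For the energies, unless something else is named, barriers are counted from the complex of the two partners and given in electronic energy, in the gas phase, at B3LYP-D3(BJ)/def2-SVP. For the bonds, bond orders are Wiberg bond orders in the IAO basis.

Where does the transition state lie? The transition state lies at 34% of the stretch of the path in which the bonds change. Look there at N3-C2 and N6-C5: 34% into the stretch of the path in which the bonds change, the electronic energy at B3LYP-D3(BJ)/def2-SVP in the gas phase stands at 14.8 kcal/mol above the complex of the two partners; N3-C2 is 2.07 Å long (bond order 0.32), N6-C5 is 2.26 Å long (0.26).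

How far have the two forming bonds come at the transition state, counted in bond order? The two forming bonds have made 22% of their change in bond order at the transition state, on average: by that measure (under 40% early, over 60% late) it is early; where it lies on the way, in per cent of the stretch, is another measure. The path has a single stage.

How high is the barrier? The calculation gives a 14.8 kcal/mol barrier above the complex of the two partners, in electronic energy at B3LYP-D3(BJ)/def2-SVP in the gas phase. Beside it stands a 16.5 kcal/mol barrier above the complex of the two partners, in electronic energy at ωB97M-V/def2-TZVP//B3LYP-D3(BJ)/def2-SVP in the gas phase.

Now look at N3-C2 and N6-C5 again: 77% into the stretch of the path in which the bonds change, the electronic energy at B3LYP-D3(BJ)/def2-SVP in the gas phase stands at 20.4 kcal/mol below the complex of the two partners; N3-C2 is 1.58 Å long (bond order 0.96), N6-C5 is 1.76 Å long (0.89).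

The point at 77% of that stretch is not the path's end: its energy stands 47.4 kcal/mol above the minimum at the product end of the path. For the step as drawn, the calculation finds a reaction energy of -67.8 kcal/mol between the minima at the two ends of the path, in electronic energy at B3LYP-D3(BJ)/def2-SVP in the gas phase.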